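Look first at what the drawing shows: `CO[C:1]1=[CH:10][C@@H:5]2[CH:9]=[CH:8][C@@:7]1(C)[O:3][C:4]2=O>>CO[c:1]1[c:7](C)[cH:8][cH:9][cH:5][cH:10]1.O=[C:4]=[O:3]`. C7 is a bridgehead that carries a methyl group and O3, and its ring neighbour C1 carries a methoxy group. The other bridgehead, C5, carries hydrogen and is bonded to C4, the carbonyl carbon of the bridge.

The step drawn here, read from left to right, is a retro-Diels-Alder loss of carbon dioxide from the bicyclic adduct of a 2-pyrone and an alkyne.

What has to change? C5-C4 and C7-O3 must break. The six ring carbons stay as the ring of `COc1ccccc1C`, while C4 and O3 depart in `O=C=O`.

How costly should that be? The forecaster argued that release of the cage and donation from the methoxy group should bring the barrier down. It reasoned that the emerging aromatic ring should help as well, and that the partial loss of two sigma bonds would still cost energy. It expected a moderate barrier. The forecaster reasoned that the aromatic ring and the very stable carbon dioxide would make the step strongly downhill on the electronic surface.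

Which barrier is meant? A figure needs its terms stated first: energies are given in electronic energy at ωB97M-V/def2-TZVP//B3LYP-D3(BJ)/def2-SVP in the gas phase, unless something else is named, and a barrier is counted from the reactant at its lowest located minimum. For this saddle point the calculation gives a barrier of 18.9 kcal/mol in electronic energy above the reactant at its lowest located minimum at ωB97M-V/def2-TZVP//B3LYP-D3(BJ)/def2-SVP in the gas phase. The blind forecast of 27.0 kcal/mol for the barrier in electronic energy above the reactant at its lowest located minimum at ωB97M-V/def2-TZVP//B3LYP-D3(BJ)/def2-SVP in the gas phase was 8.1 kcal/mol too high.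

Is that bare electronic figure the whole account? Zero-point motion comes first, and with it the step shows a barrier of 17.3 kcal/mol in electronic energy with zero-point energy above the reactant at its lowest located minimum at ωB97M-V/def2-TZVP//B3LYP-D3(BJ)/def2-SVP in the gas phase. The enthalpy of activation is the heat content of the saddle point minus that of the reactant, at constant pressure. Its value here is a barrier of 17.5 kcal/mol in enthalpy above the reactant at its lowest located minimum at ωB97M-V/def2-TZVP//B3LYP-D3(BJ)/def2-SVP in the gas phase. Free energy in the harmonic treatment brings a barrier of 16.8 kcal/mol in free energy (harmonic, 1 atm) above the reactant at its lowest located minimum at ωB97M-V/def2-TZVP//B3LYP-D3(BJ)/def2-SVP in the gas phase. What of the low modes? Grimme's treatment of them yields a barrier of 16.9 kcal/mol in free energy (low modes after Grimme, 1 atm) above the reactant at its lowest located minimum at ωB97M-V/def2-TZVP//B3LYP-D3(BJ)/def2-SVP in the gas phase. And the standard state? The harmonic treatment at the molar state yields a barrier of 16.8 kcal/mol in free energy (harmonic, 1 M) above the reactant at its lowest located minimum at ωB97M-V/def2-TZVP//B3LYP-D3(BJ)/def2-SVP in the gas phase. Low modes after Grimme at that state yield a barrier of 16.9 kcal/mol in free energy (low modes after Grimme, 1 M) above the reactant at its lowest located minimum at ωB97M-V/def2-TZVP//B3LYP-D3(BJ)/def2-SVP in the gas phase.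

Does the figure depend on the functional and basis set? Keeping the structures of the saddle point and of the minima on both sides as B3LYP-D3(BJ)/def2-SVP gave them, the barrier in electronic energy above the reactant at its lowest located minimum in the gas phase is 13.7 kcal/mol at B3LYP-D3(BJ)/def2-SVP, 20.5 kcal/mol at M06-2X/6-31G(d), 16.0 kcal/mol at PBE0-D3(BJ)/def2-TZVP, 17.0 kcal/mol at ωB97X-D/6-311+G(d,p) and 18.9 kcal/mol at ωB97M-V/def2-TZVP. Set against the geometry's own level, in electronic energy in the gas phase, the change from B3LYP-D3(BJ)/def2-SVP to M06-2X/6-31G(d)//B3LYP-D3(BJ)/def2-SVP raises the barrier, counted from the reactant at its lowest located minimum, by 6.8 kcal/mol. Likewise, in electronic energy in the gas phase, the change from B3LYP-D3(BJ)/def2-SVP to PBE0-D3(BJ)/def2-TZVP//B3LYP-D3(BJ)/def2-SVP raises the barrier, counted from the reactant at its lowest located minimum, by 2.3 kcal/mol. The third comparison is this: in electronic energy in the gas phase, the change from B3LYP-D3(BJ)/def2-SVP to ωB97X-D/6-311+G(d,p)//B3LYP-D3(BJ)/def2-SVP raises the barrier, counted from the reactant at its lowest located minimum, by 3.3 kcal/mol.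

Does a surrounding medium move the saddle point? Going from the gas phase to a conductor-like polarizable continuum model of acetonitrile at B3LYP-D3(BJ)/def2-SVP, in electronic energy, lowers the barrier, counted from the reactant at its lowest located minimum, by 1.8 kcal/mol. With the second model of that solvent, going from the gas phase to the SMD (solvation model based on density) continuum model of acetonitrile at B3LYP-D3(BJ)/def2-SVP, in electronic energy, lowers the barrier, counted from the reactant at its lowest located minimum, by 1.5 kcal/mol. Turning to toluene, going from the gas phase to a conductor-like polarizable continuum model of toluene at B3LYP-D3(BJ)/def2-SVP, in electronic energy, moves the barrier, counted from the reactant at its lowest located minimum, by 0.9 kcal/mol, which counts as about the same. With its second model, going from the gas phase to the SMD (solvation model based on density) continuum model of toluene at B3LYP-D3(BJ)/def2-SVP, in electronic energy, moves the barrier, counted from the reactant at its lowest located minimum, by 0.7 kcal/mol, which counts as about the same.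

Where does the step lead? The path shows a reaction energy in electronic energy between the minima at the two ends of the path at ωB97M-V/def2-TZVP//B3LYP-D3(BJ)/def2-SVP in the gas phase that comes to -44.1 kcal/mol. The geometry's own level shows a reaction energy in electronic energy between the minima at the two ends of the path at B3LYP-D3(BJ)/def2-SVP in the gas phase that comes to -50.5 kcal/mol. The two sides show a reaction energy in electronic energy between the separate, relaxed molecules of the two sides at ωB97M-V/def2-TZVP//B3LYP-D3(BJ)/def2-SVP in the gas phase that comes to -40.5 kcal/mol. The blind forecast of -58.0 kcal/mol for the reaction energy in electronic energy between the separate, relaxed molecules of the two sides at ωB97M-V/def2-TZVP//B3LYP-D3(BJ)/def2-SVP in the gas phase was 17.5 kcal/mol too low.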